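`O=[C:5]=[CH2:2].COC[C:9]#[CH:1]`

Bonds to make, bonds to give up: C2-C1 and C5-C9 have to be made, and C2-C5 and C9-C1 each have to lose one bond of their multiple bond, all in `O=[C:5]=[CH2:2].COC[C:9]#[CH:1]>>COC[C:9]1=[CH:1][CH2:2][C:5]1=O`. As drawn, from left to right, this step is a [2+2] cycloaddition of a ketene with an alkyne to a cyclobutenone.

In the ketene, C5 is the middle carbon: it is doubly bonded to the oxygen and doubly bonded to C2, and it carries no hydrogen. C2 is the methylene end, with its two hydrogens. The alkyne is unsymmetrical as drawn. C1 is the terminal carbon and carries one hydrogen; C9 is the internal carbon and carries a methoxymethyl group, joined through that group's methylene carbon, then the ether oxygen, then a methyl group.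

The labels pair the ends crosswise: the methylene end C2 bonds to the terminal carbon C1, and the carbonyl carbon C5 bonds to the substituted carbon C9. So the drawn regiochemistry puts the carbon bearing the methoxymethyl group directly on the carbonyl carbon. C2-C5 drops to a single bond and C9-C1 drops to a double bond. No bond breaks outright, and the carbon-oxygen double bond is drawn the same on both sides. The methoxymethyl group is a spectator, with its bonds unchanged as drawn.

New in the product is a ring of four carbons, closed by C2-C1 and C5-C9: C5 is now a ring ketone carbon, C2 a ring methylene between C5 and C1, and the ring double bond C9-C1 has the methoxymethyl group on C9 and a hydrogen on C1.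

Electronic energies in the gas phase, barriers from the separated molecules; both levels on geometries from B3LYP-D3(BJ)/def2-SVP. From B3LYP-D3(BJ)/def2-SVP to ωB97M-V/def2-TZVP this step's barrier goes from 23.4 kcal/mol to 30.1 kcal/mol: by +6.7 kcal/mol. Over 51 steps of the class, computed alike, that change has a median of +6.7 kcal/mol; its middle eight tenths run from +5.7 kcal/mol to +7.8 kcal/mol: this step lies inside that span. Add the class's median to a barrier at B3LYP-D3(BJ)/def2-SVP: in eight of ten or more of these steps the sum lay within 1.1 kcal/mol of the barrier at ωB97M-V/def2-TZVP; on a next step of the class allow for as much. For this step too the sum came within the allowance: 30.1 kcal/mol, 0.0 kcal/mol from its barrier at ωB97M-V/def2-TZVP; with nothing added the two barriers lie 6.7 kcal/mol apart; this step is itself among the 51 steps counted.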